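Each of the four reacting atoms in this case carries a group. In `C/[N:5]=[CH:6]\N` a methyl group stands on N5 and an amino group on C6, the two ends of the carbon-nitrogen double bond. In `N/[CH:8]=[CH:1]/O` an amino group stands on C8 and a hydroxyl group on C1, the two ends of the carbon-carbon double bond. The reaction as drawn is `C/[N:5]=[CH:6]\N.N/[CH:8]=[CH:1]/O>>C[N:5]1[CH:6](N)[CH:1](O)[CH:8]1N`. Two bonds form, C6-C1 and N5-C8, while C1-C8 and C6-N5 each drop to a single bond. The product is a ring of four atoms, in which C6 and C8, each with its amino group, are both joined to the methyl-bearing N5, and C1 with its hydroxyl group links those two carbons. At the saddle point the reacting atoms form a ring of four atoms.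

That saddle point and the minima on both sides were optimised at B3LYP-D3(BJ)/def2-SVP; B3LYP/def2-SVP and ωB97M-V/def2-TZVP are single points on those geometries. How high is the barrier of this step at each level? Which way does each shift from the geometry's own level go, and how far? For the energies that answer these questions, barriers are counted from the separated molecules; unless something else is named they are given in electronic energy, in the gas phase, at B3LYP-D3(BJ)/def2-SVP.

The shifts come before the barriers. With the basis set kept, going from B3LYP-D3(BJ)/def2-SVP to B3LYP/def2-SVP//B3LYP-D3(BJ)/def2-SVP, in electronic energy in the gas phase, raises the barrier, counted from the separated molecules, by 6.7 kcal/mol. Turning to another functional and another basis set, going from B3LYP-D3(BJ)/def2-SVP to ωB97M-V/def2-TZVP//B3LYP-D3(BJ)/def2-SVP, in electronic energy in the gas phase, raises the barrier, counted from the separated molecules, by 3.3 kcal/mol.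

Now the barriers themselves, with the geometry's own level at the head and the other two in the same order. In the calculation, the barrier in electronic energy above the separated molecules in the gas phase, always with the saddle point and the minima on both sides as optimised at B3LYP-D3(BJ)/def2-SVP, comes to 45.4 kcal/mol at B3LYP-D3(BJ)/def2-SVP, 52.2 kcal/mol at B3LYP/def2-SVP and 48.8 kcal/mol at ωB97M-V/def2-TZVP.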